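The forecaster could see the structures of the reacting molecules, the bonds that change, the level, the medium and what was asked. It could see no number of the calculation. The reaction before it is `C=[CH2:4].C=[C:8](C)[NH2:7]>>C=[CH:4][C:8](=C)C.[NH3:7]`. Partner A is `C=[CH2:4]`, which bears H4 and C4, and partner B is `C=[C:8](C)[NH2:7]`, which bears N7 and C8.

In partner B, C8 carries the methylene end, a methyl group and the amino group, whose nitrogen is N7. In partner A, C4 is a carbon of the double bond and carries H4. C8-C4 and N7-H4 form. C4-H4 and C8-N7 break. H4 passes from C4 to N7, and N7 leaves C8 as ammonia. The atoms C4, H4, N7 and C8 form a ring of four atoms at the transition state.

How stretched should the bonds be at the transition state? The forecaster reasoned that the departing ammonia would have to be on its way out before the new carbon-carbon bond could develop. It expected C8-N7 to be markedly stretched from its starting length. It expected N7-H4 to be still longer than the bond in finished ammonia.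

What should the transition state look like? The forecaster argued that the energy released in the step would push the transition state toward the reactants. The forecaster thought that the late character of forbidden exchanges would push the other way. It concluded that the transition state would be central.

How high should the barrier be? The forecaster reasoned that the bond from C4 to H4 would be strong and that H4 would have to move along a bent path. It expected a further cost from forcing a hydrogen to bridge two centers in a ring of four atoms. It thought that the lone pair on N7 could reach toward H4 and lower the barrier somewhat. The forecaster judged that these costs would outweigh that help.

Now the optimised structure, beginning with the carbon-nitrogen bond that breaks. The calculation opens with C8-N7 measuring 1.40 Å at the reactant end of the path and reaches C8-N7 measuring 1.51 Å at the transition state. The forecast of 1.95 Å for C8-N7 was 0.44 Å too long.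

The hydrogen's new partner comes next. The computed path passes through N7-H4 measuring 1.09 Å. The forecast of 1.35 Å for N7-H4 was 0.26 Å too long. Its final stretch closes on N7-H4 measuring 1.02 Å at the product end of the path.

Two bonds of the ring remain: C8-C4 measuring 2.11 Å at the transition state and C4-H4 measuring 1.84 Å.

Charges are IAO charges and bond orders are Wiberg bond orders in the IAO basis, at B3LYP-D3(BJ)/def2-SVP. How far has each bond come by the saddle point? The bond order of C8-C4 at the transition state, 0.39, is smaller than that of N7-H4, 0.69. The bond order of C8-N7 at the transition state, 0.88, is larger than that of C4-H4, 0.15. C4-H4 has covered 84% of the way to its product bond order at the transition state, and N7-H4 has covered 73% of the way to its product bond order. C8-C4 has covered 36% of the way to its product bond order, and C8-N7 has covered 22% of the way to its product bond order. By this measure, the forecast that the ammonia would be on its way out before the new carbon-carbon bond could develop does not hold. The four forming and breaking bonds have made 53% of their change in bond order on average. The blind forecast that the transition state would be central holds: this is a central transition state.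

What kind of path leads there? The path runs in one stage. As for the sequence, along the path C4-H4 and N7-H4 change together, and along the path N7-H4 changes before C8-N7.

Where does the charge go on the way to the saddle point? Partner A has taken up 0.16 e of charge at the transition state, and partner B has given up 0.16 e of charge at the transition state. The atoms at the two ends of the moving hydrogen's journey show it too. The calculation opens with C4 with a charge of -0.27 e at the reactant end of the path and reaches C4 with a charge of -0.42 e at the transition state. The nitrogen has N7 with a charge of -0.49 e at the reactant end of the path and then N7 with a charge of -0.35 e at the transition state. As for the frontier orbitals, the gap from the HOMO of partner A to the LUMO of partner B at B3LYP-D3(BJ)/def2-SVP, 8.6 eV, is larger than the gap from the HOMO of partner B to the LUMO of partner A at B3LYP-D3(BJ)/def2-SVP, 5.6 eV.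

What does it take to bring the two partners into that geometry? What follows is electronic energy at M06-2X/def2-TZVP on geometries from B3LYP-D3(BJ)/def2-SVP in the gas phase wherever nothing else is named, with each barrier counted from the separated molecules. The electronic distortion energy of partner A at B3LYP-D3(BJ)/def2-SVP in the gas phase, 77.2 kcal/mol, is larger than that of partner B, 22.3 kcal/mol. Against this distortion stands an electronic interaction energy of -20.6 kcal/mol between the two distorted partners at the transition state at B3LYP-D3(BJ)/def2-SVP in the gas phase.

Which way does the whole step run? Between its two sides the calculation has a reaction energy of -6.4 kcal/mol in electronic energy between the separate, relaxed molecules of the two sides at M06-2X/def2-TZVP//B3LYP-D3(BJ)/def2-SVP in the gas phase.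

How high is the climb to the saddle point? One figure comes out as a barrier of 78.8 kcal/mol in electronic energy above the separated molecules at B3LYP-D3(BJ)/def2-SVP in the gas phase. The figure that settles the question is a barrier of 83.4 kcal/mol in electronic energy above the separated molecules at M06-2X/def2-TZVP//B3LYP-D3(BJ)/def2-SVP in the gas phase. The blind forecast of 75.0 kcal/mol for the barrier in electronic energy above the separated molecules at M06-2X/def2-TZVP//B3LYP-D3(BJ)/def2-SVP in the gas phase was 8.4 kcal/mol too low.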